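Start with what you can read off the drawing, and keep your eye on the groups around the reacting atoms: `c1cc([C:2](=[O:5])[CH2:7][B:8]2OCCCO2)co1>>c1cc([C:2]([O:5][B:8]2OCCCO2)=[CH2:7])co1`. The step drawn here, read from left to right, is a 1,3-shift of boron from carbon to oxygen in an alpha-boryl ketone. What do you see at C2? It is a carbonyl carbon, double-bonded to O5, and it carries a furan ring through a ring carbon that has no bond to the ring oxygen. Its other neighbour is C7, a methylene carbon with two hydrogens. What else does C7 carry? It carries B8, which also bears two oxygens. Those two oxygens belong to a six-membered ring, completed by three methylene carbons. Which bonds change? B8-C7 breaks, and the new bond B8-O5 forms. C2-O5 drops to a single bond, and C7-C2 rises to a double bond. In the product, O5 links C2 to B8, and C7 is a methylene end. Harmonic frequencies, geometries and energies all come from B3LYP-D3(BJ)/def2-SVP, gas phase; both barriers are heights above the reactant at its lowest located minimum; throughout this class one molecule passes through the saddle point. A barrier with zero-point energy is the electronic barrier plus the change in the energy that vibrations retain at absolute zero. This step's barrier is 26.9 kcal/mol in electronic energy and 25.2 kcal/mol with zero-point energy: a correction of -1.7 kcal/mol. Over 88 counted steps of the class: a median correction of -1.4 kcal/mol, -2.0 kcal/mol to -0.1 kcal/mol for four in five; this step's correction lies inside that range. For a further step of the class: its electronic barrier less 1.4 kcal/mol, margin 1.3 kcal/mol: enough in at least four of five counted steps. 26.9 kcal/mol less 1.4 kcal/mol leaves 25.5 kcal/mol; computed: 25.2 kcal/mol; the gap, 0.3 kcal/mol, lies inside the margin.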